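A first thought starts from one drawing: `c1cncc(/[N:5]=[CH:1]/[CH:7]=[CH:4]\[CH3:8])c1>>c1cncc([NH:5]/[CH:1]=[CH:7]\[CH:4]=[CH2:8])c1`. The forecaster thought at once of a hydrogen travelling along a conjugated chain, from the methyl carbon at its far end to the nitrogen of the imine. It reasoned that the whole change would take place within one molecule.

The step drawn here, read from left to right, is a [1,5] sigmatropic shift of hydrogen from a methyl group, cis to the imine carbon and facing the lone pair of nitrogen, to the nitrogen of a 1-azadiene, giving a dienamine.

The drawing fixes what has to change. H8-C8 breaks and H8-N5 forms. C8-C4 and C7-C1 rise to double bonds, and C4-C7 and C1-N5 drop to single bonds. The chain runs from C8 through C4, C7 and C1 to N5, and the pyridine ring stays attached to N5 on both sides of the arrow.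

What should the step cost? The forecaster judged that the methyl group already stood on the same side as the imine. It reasoned that the chain could therefore fold into a cyclic arrangement without much penalty. The forecaster expected the breaking carbon-hydrogen bond to weigh on the barrier, since that bond should be strong and the hydrogen would have to span a long distance. The loss of entropy on folding should add a further amount in free energy.

Where should the saddle point lie along the path? The forecaster thought the pyridyl group would make N5 a somewhat less basic acceptor. It reasoned that conjugation of the dienamine with the ring would compensate for that. The two ends should lie close in energy, perhaps with the product slightly above the reactant. The forecaster concluded that the transition state should stand near the middle of the path.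

And the two bonds to H8? The forecaster pictured the hydrogen as roughly shared between C8 and N5. It expected H8-C8 to be stretched and H8-N5 to be the shorter of the two, since a bond to nitrogen should be intrinsically shorter.

How high is the climb in the calculation? Energies are given in free energy (low modes after Grimme, 1 M) at ωB97M-V/def2-TZVP//B3LYP-D3(BJ)/def2-SVP in the gas phase and a barrier is counted from the minimum at the reactant end of the path, unless something else is named. For this step the calculation gives a barrier of 27.7 kcal/mol at ωB97M-V/def2-TZVP//B3LYP-D3(BJ)/def2-SVP in the gas phase, in free energy (low modes after Grimme, 1 M), above the minimum at the reactant end of the path. The blind forecast of 33.0 kcal/mol for the barrier in free energy (low modes after Grimme, 1 M) above the minimum at the reactant end of the path at ωB97M-V/def2-TZVP//B3LYP-D3(BJ)/def2-SVP in the gas phase was 5.3 kcal/mol too high.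

What separates the two ends of the step? The computed profile holds a reaction energy of 3.7 kcal/mol at ωB97M-V/def2-TZVP//B3LYP-D3(BJ)/def2-SVP in the gas phase, in free energy (low modes after Grimme, 1 M), between the minima at the two ends of the path. The path runs in one stage, and the saddle point on it has a single imaginary frequency of 1833i cm-1.

What do the two bonds to H8 look like at the saddle point? The methyl group begins with H8-C8 at 1.10 Å at the reactant end of the path. The optimised structure of the saddle point has H8-C8 at 1.39 Å at the transition state. As to the carbon side, the forecast of 1.40 Å for H8-C8 was 0.01 Å too long, which counts as a hit.

On the nitrogen side, the path ends with H8-N5 at 1.02 Å at the product end of the path, and the saddle point has H8-N5 at 1.34 Å at the transition state. The forecast of 1.30 Å for H8-N5 was 0.04 Å too short, which counts as a hit.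

Next comes the motion at the saddle point. Of the stretching of the two forming and breaking bonds in the imaginary mode, H8-N5 makes up 53%, and of the stretching of the two forming and breaking bonds in the imaginary mode, H8-C8 makes up 47%.

The remaining questions need a convention: by bond order is meant the Wiberg bond order in the IAO basis, by charge the IAO charge, at B3LYP-D3(BJ)/def2-SVP. The chain at the saddle point carries a C8-C4 bond order of 1.36 at the transition state and a C7-C1 bond order of 1.36. Its other two bonds have a C4-C7 bond order of 1.47 and a C1-N5 bond order of 1.48.

What do the three atoms around the moving hydrogen carry? H8 itself has a charge of 0.16 e on H8 at the reactant end of the path and a charge of 0.21 e on H8 at the transition state. The carbon it leaves, C8, shows a charge of -0.39 e on C8 at the reactant end of the path and a charge of -0.45 e on C8 at the transition state. The nitrogen it reaches, N5, shows a charge of -0.27 e on N5 at the reactant end of the path and a charge of -0.24 e on N5 at the transition state.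

How far along are the two bonds to H8? The saddle point has an H8-N5 bond order of 0.43 and an H8-C8 bond order of 0.45. H8-N5 has covered 49% of the way to its product bond order, and H8-C8 has covered 52% of the way to its product bond order. H8-C8 and H8-N5 are about equally far along at the transition state, with a synchronicity of 0.96 at the transition state. On average the two forming and breaking bonds stand at 51% of their change in bond order at the transition state. The blind forecast that the transition state would be central holds: the saddle point is central.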